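Exam question: which bonds change in the step `CC[C:4]([CH+][C:8](Cl)=[CH2:7])=[CH2:2]>>CC[C:4]1=C[C+:8](Cl)[CH2:7][CH2:2]1`, and what barrier does it have in each of two kinds of calculation? An ethyl group sits on C4 and a chlorine atom on C8, and these two carbons flank the central carbon, which carries one hydrogen and the formal positive charge. The step drawn here, read from left to right, is a 4 pi electrocyclic ring closure of a pentadienyl cation. The reactant `[CH2:7]=[C:8](Cl)[CH+][C:4](=[CH2:2])CC` is an open cation with a chain of five carbons, in the order C2, C4, central carbon, C8, C7. C2 and C7 are the two methylene ends of that chain, each bearing two hydrogens and no other substituent. C2 is doubly bonded to C4, and C7 is doubly bonded to C8. The ethyl group and the chlorine atom each stand one atom inward from a methylene end. The two ends are the atoms that must meet. One new bond forms: C7-C2 closes between the methylene ends. C7-C8 drops to a single bond. C4-C2 drops to a single bond. The ethyl group stays on C4 and the chlorine atom stays on C8 throughout. The product `CC[C:4]1=C[C+:8](Cl)[CH2:7][CH2:2]1` is a five-membered carbon ring closed by the new bond. In it C4 bears the ethyl group and a double bond to the former central carbon, and C8 bears the chlorine atom and the formal positive charge. Barriers from the reactant at its lowest located minimum, in electronic energy, in the gas phase, on geometries optimised at B3LYP-D3(BJ)/def2-SVP. -1.2 kcal/mol: by so much this step's barrier moves from M06-2X/def2-TZVP, 6.2 kcal/mol, to ωB97M-V/def2-TZVP, 5.0 kcal/mol. The class's own record, 87 steps computed alike: a median move of -1.2 kcal/mol, eight of ten from -1.7 kcal/mol to -0.7 kcal/mol: this step lies inside that span. The barrier at M06-2X/def2-TZVP with the class's median added came within 0.5 kcal/mol of the barrier at ωB97M-V/def2-TZVP in eight of ten or more of these steps: allow for as much on a next step of the class. For this step too the sum came within the allowance: 5.0 kcal/mol, 0.0 kcal/mol from its barrier at ωB97M-V/def2-TZVP; without the median added the miss is 1.2 kcal/mol; this step is one of the 87 steps counted.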